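What could the forecaster see, and what was hidden from it? It saw the drawn structures, `[H]/N=[C:6](\[CH:2]=N\[H])[C:1](C)=[CH:4][CH3:7]` going to `C=CC(C)=C=N` and `C=N`, and the list of bonds that change. It saw no energy, no length and no bond order from any calculation.

The drawings alone say this much. H7 sits on C7 and ends on C2, so C7-H7 breaks and C2-H7 forms. C6-C2 breaks, and the molecule comes apart into two fragments there. The reacting atoms H7, C7, C4, C1, C6 and C2 close a ring of six.

How high did the climb look from there? The forecaster reasoned that a hydrogen arriving at the carbon end of an imine would get little electronic help. It reasoned that splitting a conjugated diimine into a cumulated fragment and a small imine should cost energy. From these two points it expected a high barrier. The forecaster argued that an energy-consuming step should put its transition state toward the product side, and it guessed a late one. It expected C6-C2 to be strongly stretched there, and it expected H7 to stand roughly midway, somewhat beyond a normal bond from C7.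

What has to be known to test this? The geometry of the saddle point comes before anything else. The calculation gives C2-H7 at 1.20 Å and C7-H7 at 1.71 Å and C6-C2 at 1.85 Å at the transition state. For reference, it gives C7-H7 measuring 1.10 Å at the reactant end of the path and C6-C2 measuring 1.51 Å. Is this point a true saddle? The calculation finds a single imaginary frequency of 727i cm-1.

How far has each bond gone? A convention is needed for that: by bond order is meant the Wiberg bond order in the IAO basis, by charge the IAO charge, at B3LYP-D3(BJ)/def2-SVP. On that footing, C7-H7 stands at 78% of its change in bond order at the transition state, and C2-H7 stands at 71% of its change in bond order. As for the carbon-carbon bond, C6-C2 stands at 47% of its change in bond order. Over the whole set, the three forming and breaking bonds have made 65% of their change in bond order on average. On the course of the path, the path has a single stage.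

Now the energies, which also need a convention: unless something else is named, an energy here is an electronic energy at M06-2X/def2-TZVP on geometries from B3LYP-D3(BJ)/def2-SVP in the gas phase, and a barrier is counted from the minimum at the reactant end of the path. The calculation gives a 69.4 kcal/mol barrier in electronic energy above the minimum at the reactant end of the path at M06-2X/def2-TZVP//B3LYP-D3(BJ)/def2-SVP in the gas phase. Across the step it gives a reaction energy of 28.9 kcal/mol in electronic energy between the minima at the two ends of the path at M06-2X/def2-TZVP//B3LYP-D3(BJ)/def2-SVP in the gas phase.

That leaves the items one by one. On the place of the saddle point: the blind forecast that the transition state would be late holds: the saddle point is late. On the hydrogen's distance from its old carbon: the blind forecast of 1.40 Å for C7-H7 at the transition state came out 0.31 Å too short. On the bond between the fragments: the forecast of 2.20 Å for C6-C2 came out 0.35 Å too long. On the height of the climb: the blind forecast of 52.0 kcal/mol for the barrier in electronic energy above the minimum at the reactant end of the path at M06-2X/def2-TZVP//B3LYP-D3(BJ)/def2-SVP in the gas phase came out 17.4 kcal/mol too low.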